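`C[C:9]#[N+:5][O-:7].CN(c1ccc(C(F)(F)F)cc1)[C:6]#[N:3]`

What does exchanging the methyl group on C9 of the nitrile oxide for a cyano group do to the barrier and to the transition state of its addition to an aryl cyanamide?

Both reactions keep the partner `CN([C:6]#[N:3])c1ccc(C(F)(F)F)cc1`: its amine nitrogen bears a methyl group and a para-trifluoromethylphenyl ring, and its cyano carbon C6 is triple-bonded to N3. Both also keep the reacting chain of the other molecule. C9 is triple-bonded to N5, which carries a formal positive charge, and N5 is bonded to O7, which carries a formal negative charge. The methyl member starts from `CC#[N+][O-]`, and its reaction is drawn as `C[C:9]#[N+:5][O-:7].CN(c1ccc(C(F)(F)F)cc1)[C:6]#[N:3]>>CN(c1ccc(C(F)(F)F)cc1)[c:6]1[o:7][n:5][c:9](C)[n:3]1`. Two bonds form, C9-N3 and O7-C6, and the product has a five-membered ring of C6, O7, N5, C9 and N3.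

The cyano member starts from `N#C[C:9]#[N+:5][O-:7]`, and the partner stays as it was. The changed group stands directly on C9, an atom that gains a bond. O7, the other atom of this molecule that gains a bond, lies beyond N5.

Two questions are open. How high is the barrier in each member? And what differs at the transition state, at C9-N3 beside the group and at O7-C6 beyond N5?

Barriers need a convention: unless something else is named, barriers are counted from the separated molecules and given in electronic energy, in the gas phase, at ωB97M-V/def2-TZVP//B3LYP-D3(BJ)/def2-SVP. In the calculation, from the methyl member to the cyano member the barrier in electronic energy above the separated molecules at ωB97M-V/def2-TZVP//B3LYP-D3(BJ)/def2-SVP in the gas phase goes up by 2.8 kcal/mol, from 11.4 kcal/mol to 14.2 kcal/mol. Alongside this computed pair stands a second one: the barrier in electronic energy above the separated molecules at B3LYP-D3(BJ)/def2-SVP in the gas phase for the methyl member, 8.1 kcal/mol, is lower than that for the cyano member, 11.5 kcal/mol.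

Now the saddle points, where the reacting atoms of each member form a ring of five atoms. Bond orders and charges need a convention too: the bond orders are of Wiberg's kind, in the IAO basis and the charges are IAO charges, at B3LYP-D3(BJ)/def2-SVP. The transition state is early in both members. Across the pair, the two members are about the same in the share of its change in bond order that C9-N3 has made, the share of its change in bond order that O7-C6 has made and the charge on C6, all at the transition state.

The group stands on C9. The next question is what charge the two atoms of C9-N3 carry as this bond closes. At the atom bearing the group, the charge on C9 at the transition state of the cyano member, 0.08 e, is more negative than that at the transition state of the methyl member, 0.14 e. At the other end of that bond, the charge on N3 at the transition state of the methyl member, -0.33 e, is more negative than that at the transition state of the cyano member, -0.28 e.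

Then comes O7-C6, the new bond beyond N5. On its oxygen end, the charge on O7 at the transition state of the cyano member, -0.34 e, is more positive than that at the transition state of the methyl member, -0.39 e.

The step ends at the five-membered ring in each member, and as computed, the reaction energy in electronic energy between the separate, relaxed molecules of the two sides at ωB97M-V/def2-TZVP//B3LYP-D3(BJ)/def2-SVP in the gas phase for the methyl member, -65.0 kcal/mol, and that for the cyano member, -64.7 kcal/mol, are about the same.

Does the charge on O7 at the transition state go along with the barrier in this pair?

In this pair the lower barrier in electronic energy above the separated molecules at ωB97M-V/def2-TZVP//B3LYP-D3(BJ)/def2-SVP in the gas phase goes with the more negative charge on O7 at the transition state.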